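`FC(F)(F)[C:4]#[N+:9][O-:1].C[CH:3]=[O:8]`

Two bonds have to be made, C4-O8 and O1-C3, in this reaction: `FC(F)(F)[C:4]#[N+:9][O-:1].C[CH:3]=[O:8]>>C[C@@H:3]1[O:1][N:9]=[C:4](C(F)(F)F)[O:8]1`. The step drawn here, read from left to right, is a 1,3-dipolar cycloaddition of a nitrile oxide to a carbonyl group. On the left, `FC(F)(F)[C:4]#[N+:9][O-:1]` carries the trifluoromethyl group on C4. C4 is triple-bonded to N9, and N9 is joined to O1, with the formal plus charge on N9 and the formal minus charge on O1. The partner `C[CH:3]=[O:8]` is an aldehyde: C3 bears the methyl group and one hydrogen, and it is double-bonded to O8.

As drawn, no bond is lost outright. O8-C3 drops to a single bond, and C4-N9 is triple on the left and double on the right. O1 and N9 are joined on both sides of the arrow. On the right stands `C[C@@H:3]1[O:1][N:9]=[C:4](C(F)(F)F)[O:8]1`, a ring of five atoms. Going round it from C3, we meet O1, N9, C4 and O8, and then C3 again. So the carbon of the nitrile oxide ends up on the carbonyl oxygen, and the oxygen of the nitrile oxide ends up on the carbonyl carbon. C3 now carries two oxygens, O1 and O8, and it is a stereocentre in the drawing. The product has no formal charges left.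

Unless the sentence names something else, read every energy as electronic energy at B3LYP-D3(BJ)/def2-SVP in the gas phase and every barrier as measured from the complex of the two partners. Charges are IAO charges and bond orders are Wiberg bond orders in the IAO basis.

Take C4 with O8 and O1 with C3, the two pairs of atoms that have to join. 24% of the way along the stretch of the path in which the bonds change, the electronic energy at B3LYP-D3(BJ)/def2-SVP in the gas phase lies 16.2 kcal/mol above the complex of the two partners; C4-O8 measures 2.08 Å (bond order 0.17), O1-C3 measures 2.36 Å (0.15).

Where does the transition state lie? The transition state is reached at 38% of the stretch of the path in which the bonds change.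

How high is the barrier? The climb comes out as a barrier that comes to 18.4 kcal/mol above the complex of the two partners, in electronic energy at B3LYP-D3(BJ)/def2-SVP in the gas phase, and beside it stands a barrier that comes to 18.1 kcal/mol above the complex of the two partners, in electronic energy at ωB97M-V/def2-TZVP//B3LYP-D3(BJ)/def2-SVP in the gas phase.

How much of the change in bond order has been made at the transition state? At the transition state the two forming bonds stand, on average, at 29% of their change in bond order; under 40% counts as early and over 60% as late, so it is early; the per cent of the stretch measures something else, the place on the way. The path runs in one stage.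

On the other side of the transition state, look again at C4-O8 and O1-C3. 48% of the way along the stretch of the path in which the bonds change, the electronic energy at B3LYP-D3(BJ)/def2-SVP in the gas phase lies 16.8 kcal/mol above the complex of the two partners; C4-O8 measures 1.80 Å (bond order 0.49), O1-C3 measures 2.15 Å (0.36).

The path goes on beyond the point at 48% of that stretch: the energy there is still 45.8 kcal/mol above the minimum at the product end of the path. The calculation gives a reaction energy of -29.0 kcal/mol between the minima at the two ends of the path, in electronic energy at B3LYP-D3(BJ)/def2-SVP in the gas phase. On the same geometries the more reliable ωB97M-V/def2-TZVP gives this step a reaction energy of -39.2 kcal/mol.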